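`Fc1ccc([C:4]#[N+:1][O-:9])cc1.FC(F)(F)[C:3]#[CH:8]>>Fc1ccc(-[c:4]2[n:1][o:9][cH:8][c:3]2C(F)(F)F)cc1`

`Fc1ccc([C:4]#[N+:1][O-:9])cc1.Cl[C:3]#[CH:8]>>Fc1ccc(-[c:4]2[n:1][o:9][cH:8][c:3]2Cl)cc1`

The two reactions shown share their class: either one, taken from left to right as drawn, is a 1,3-dipolar cycloaddition of a nitrile oxide to an alkyne.

Trifluoromethyl member against chloro member: one swap, the group on C3, and the two drawings differ in nothing else. The trifluoromethyl member has a trifluoromethyl group there, bonded through its carbon; the chloro member has a single chlorine atom.

Left-hand side of each: two separate molecules. One is the para-fluorophenyl nitrile oxide, with the aryl ring on C4, a triple bond C4-N1, and N1 bonded to O9; N1 carries a formal plus charge and O9 a formal minus charge. The other is the alkyne, with a triple bond C3-C8, a hydrogen on C8 and the varied group on C3.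

Right-hand side of each: one molecule, with a five-membered ring running C4, N1, O9, C8, C3 and back to C4, and no formal charges. Two bonds are new in both members: C4-C3 forms and O9-C8 forms. No pair of atoms bonded on the left comes apart on the right. What is gone is the two triple bonds: C4-N1 is drawn double in the ring, and C3-C8 as well.

Placing the swap: the varied group sits directly on C3, an atom with a new bond, on both sides. At the left C3 is an alkyne carbon; at the right it is a ring carbon bonded to C4, the atom that carries the aryl ring.

The reaction energies compared come from the single level B3LYP-D3(BJ)/def2-SVP, for the gas phase; one definition serves both members: right-hand side less left-hand side, taken between the separate, relaxed molecules of the two sides; a difference of 1.0 kcal/mol or less is too close to call; above that, the lower reaction energy is the more negative or less positive one; neither kind of energy has structures of its own: structures and harmonic frequencies are those of B3LYP-D3(BJ)/def2-SVP; free energy is meant at 298.15 K, with each molecule as an ideal gas at 1 atm; a product that is one molecule has less free motion than the two reactants had, and only the free energy counts that loss of entropy.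

The reaction energies in electronic energy are -86.0 kcal/mol (the trifluoromethyl member) and -83.2 kcal/mol (the chloro member); the difference comes to 2.8 kcal/mol, and the lower value belongs to the trifluoromethyl member.

In free energy, -68.0 kcal/mol is computed as the reaction energy of the trifluoromethyl member, -66.9 kcal/mol as that of the chloro member, so that the trifluoromethyl member lies 1.1 kcal/mol lower.

On paper, the chloro member's reaction forwards and the trifluoromethyl member's backwards add up to an exchange, whose energy is the chloro member's reaction energy less the trifluoromethyl member's.

Between electronic energy and free energy the shifts in reaction energy are +18.0 kcal/mol for the trifluoromethyl member, +16.3 kcal/mol for the chloro member; the difference between the two changes by 1.7 kcal/mol, from +2.8 kcal/mol to +1.1 kcal/mol.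

Within the class (245 counted pairs from 172 reactions), 0.7 kcal/mol is the median size of a difference's change, 17.8 kcal/mol that of a reaction energy's shift; in eight pairs out of ten the change is 1.3 kcal/mol or less; 156 pairs can be ranked in electronic energy, and in free energy the ranking is unchanged in 143, reversed in none and lost, as too close, in 13; the pairs counted for the class include this pair.

If a pair is a new one of this class, the difference in free energy can be put equal to the one in electronic energy, a rule that is off by 1.3 kcal/mol or less eight times out of ten; of the 156 ranked pairs the ranking survives in 143; single reaction energies are shifted at least twice as much, 17.8 kcal/mol against 0.7 kcal/mol in the median; the accuracy of the harmonic treatment is not what these counts test.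

Held against that rule, this pair's difference changes by 1.7 kcal/mol, outside the rule's 1.3 kcal/mol; and the trifluoromethyl member keeps the lower reaction energy from electronic energy to free energy.

How often such an estimate holds was counted on some computed cases of the class; for further cases it may hold less often.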